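`C[Si](C)(C)[C:2]([CH:7]=[CH2:5])=[CH2:8].N#C/[CH:9]=[CH:3]/Cl`

I have two bonds to make, C5-C9 and C8-C3, in this reaction: `C[Si](C)(C)[C:2]([CH:7]=[CH2:5])=[CH2:8].N#C/[CH:9]=[CH:3]/Cl>>C[Si](C)(C)[C:2]1=[CH:7][CH2:5][C@H:9](C#N)[C@@H:3](Cl)[CH2:8]1`. No bond is drawn as lost outright. C5-C7 drops to a single bond, C2-C8 drops to a single bond, and C9-C3 drops to a single bond. C7-C2 rises to a double bond. As drawn, from left to right, this step is a Diels-Alder reaction. I check the substituents next. The trimethylsilyl group is bonded to C2, the cyano group to C9 and the chlorine to C3. C2, C7, C5, C9, C3 and C8 end up in a six-membered ring. The transition state is exo, with the cyano group as the reference.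

How high is this step? And which number do I mean when I say the barrier, given that one saddle point can be quoted in several ways? I fix my convention now: the setting, unless another is named: electronic energy, ωB97M-V/def2-TZVP//B3LYP-D3(BJ)/def2-SVP, the gas phase, with a barrier measured from the separated molecules. On that footing the step has a barrier that comes to 17.9 kcal/mol above the separated molecules, in electronic energy at ωB97M-V/def2-TZVP//B3LYP-D3(BJ)/def2-SVP in the gas phase.

I move on to the kind of energy. What happens once I add the zero-point energy? The step shows a barrier that comes to 19.5 kcal/mol above the separated molecules, in electronic energy with zero-point energy at ωB97M-V/def2-TZVP//B3LYP-D3(BJ)/def2-SVP in the gas phase. Then I take enthalpy, and I write down a barrier that comes to 18.7 kcal/mol above the separated molecules, in enthalpy at ωB97M-V/def2-TZVP//B3LYP-D3(BJ)/def2-SVP in the gas phase. Free energy comes next, with every vibration harmonic, and I note a barrier that comes to 32.8 kcal/mol above the separated molecules, in free energy (harmonic, 1 atm) at ωB97M-V/def2-TZVP//B3LYP-D3(BJ)/def2-SVP in the gas phase.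

The soft vibrations need a second treatment. In the treatment of low modes after Grimme, each vibration's entropy lies between that of a harmonic oscillator and that of a free rotor, the softer the vibration the closer to the rotor, while zero-point energy and enthalpy stay harmonic. With it I note a barrier that comes to 33.6 kcal/mol above the separated molecules, in free energy (low modes after Grimme, 1 atm) at ωB97M-V/def2-TZVP//B3LYP-D3(BJ)/def2-SVP in the gas phase.

Now I switch the standard state. The harmonic treatment gives a barrier that comes to 30.9 kcal/mol above the separated molecules, in free energy (harmonic, 1 M) at ωB97M-V/def2-TZVP//B3LYP-D3(BJ)/def2-SVP in the gas phase. The treatment after Grimme gives a barrier that comes to 31.7 kcal/mol above the separated molecules, in free energy (low modes after Grimme, 1 M) at ωB97M-V/def2-TZVP//B3LYP-D3(BJ)/def2-SVP in the gas phase.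

Up to here I have counted from the separated molecules. Where else can the count start? The two partners also form a complex. From it, the step has a barrier that comes to 21.0 kcal/mol above the complex of the two partners, in electronic energy at ωB97M-V/def2-TZVP//B3LYP-D3(BJ)/def2-SVP in the gas phase. In free energy, from the same complex, I note a barrier that comes to 25.8 kcal/mol above the complex of the two partners, in free energy (harmonic, 1 M) at ωB97M-V/def2-TZVP//B3LYP-D3(BJ)/def2-SVP in the gas phase.

I still want the gap between the two zeros. Counted from the complex of the two partners the barrier in electronic energy at B3LYP-D3(BJ)/def2-SVP in the gas phase is 5.2 kcal/mol higher than counted from the separated molecules. Keep basis-set superposition in mind: with a double-zeta basis, partners that sit close use each other's basis functions, so the complex and the saddle point both come out a few kcal/mol too low relative to the separated molecules.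

That leaves the far end of the path, where the new ring is closed. The step has a reaction energy of -43.9 kcal/mol between the minima at the two ends of the path, in electronic energy at ωB97M-V/def2-TZVP//B3LYP-D3(BJ)/def2-SVP in the gas phase. It also has a reaction energy of -40.2 kcal/mol between the minima at the two ends of the path, in electronic energy at B3LYP-D3(BJ)/def2-SVP in the gas phase.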